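Where between its old carbon and its new one does the moving hydrogen stand at the transition state of this step, `C[N+:9](=[CH2:8])[CH-:1][C:3](C(F)F)=[C:2](C)[CH3:5]>>C[N:9]([CH3:8])/[CH:1]=[C:3](/C(F)F)[C:2](C)=[CH2:5]`?

As drawn, from left to right, this step is a [1,6] shift of hydrogen from a methyl group, cis to the dipole on the far carbon of the vinyl group, to the methylene end of a vinyl azomethine ylide, giving an N-methyl-1-aminodiene.

Take the reactant atom by atom. N9 bears a methyl group and a formal positive charge. It is double-bonded to C8, a methylene carbon, and single-bonded to C1, which bears the formal negative charge. C1 is joined to C3, which carries a difluoromethyl group and is double-bonded to C2. C2 holds two methyl groups, and one of them is C5, the carbon that gives up H5.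

As drawn, H5-C8 forms and H5-C5 breaks. The skeleton changes as well: C5-C2 rises to a double bond, C3-C1 rises to a double bond, C2-C3 drops to a single bond and N9-C8 drops to a single bond. Do all these changes belong to a single stage? How far has each bond come at the saddle point? What charge does H5 carry on the way?

Begin with the two ends of the journey, where the calculation has H5-C5 measuring 1.12 Å at the reactant end of the path and H5-C8 measuring 1.11 Å at the product end of the path. Between them, the optimised saddle point, with a single imaginary frequency of 804i cm-1, has 1.54 Å for H5-C8 and 1.26 Å for H5-C5 at the transition state.

Do those lengths tell which of the two bonds has come further? Bond orders address that question, and by bond order is meant the Wiberg bond order in the IAO basis, by charge the IAO charge, at B3LYP-D3(BJ)/def2-SVP. H5-C8 stands at 31% of its change in bond order at the transition state, and H5-C5 stands at 33% of its change in bond order. At the transition state, H5-C5 and H5-C8 are about equally far along.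

Where does that put the saddle point between reactant and product? The two forming and breaking bonds have made 32% of their change in bond order on average at the transition state. The saddle point is early.

What of the carbon skeleton and the nitrogen at this point? The structure has C5-C2 with a bond order of 1.26 at the transition state and C3-C1 with a bond order of 1.35. Beside these stand C2-C3 with a bond order of 1.42 and N9-C8 with a bond order of 1.23. Along the path the bonds change in one stage.

Now the charge on the moving atom: the calculation has 0.13 e on H5 at the reactant end of the path and 0.14 e on H5 at the transition state.

How high is the pass, and where does the path end? Unless the sentence names something else, read every energy as free energy (low modes after Grimme, 1 M) at ωB97M-V/def2-TZVP on geometries from B3LYP-D3(BJ)/def2-SVP in the gas phase and every barrier as measured from the minimum at the reactant end of the path. The step has a barrier that comes to 5.4 kcal/mol above the minimum at the reactant end of the path, in free energy (low modes after Grimme, 1 M) at ωB97M-V/def2-TZVP//B3LYP-D3(BJ)/def2-SVP in the gas phase. It ends with a -25.9 kcal/mol reaction energy between the minima at the two ends of the path, in free energy (low modes after Grimme, 1 M) at ωB97M-V/def2-TZVP//B3LYP-D3(BJ)/def2-SVP in the gas phase.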